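What has to happen to take this silyl ketone to its silyl enol ether, `C[Si:6](C)(C)[CH2:1][C:8](c1ccccc1F)=[O:2]>>C[Si:6](C)(C)[O:2][C:8](c1ccccc1F)=[CH2:1]`, and how far does the barrier of the step depend on the kind of calculation?

Si6-O2 has to be made and Si6-C1 has to be broken. The step drawn here, read from left to right, is a 1,3-shift of a silyl group from carbon to oxygen. Let us go through the reactant atom by atom. Si6 is a silicon centre bearing three methyl groups, and its fourth bond goes to C1. C1 is a methylene carbon with two hydrogens, joined to Si6 on one side and to C8 on the other. C8 is the carbonyl carbon of the ketone: it carries the double bond to O2, the single bond to C1, and a single bond to a benzene ring. That ring has six carbons, and a fluorine atom stands on the ring carbon next to the one attached to C8. O2 is the carbonyl oxygen, bonded to C8 alone.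

C1 and O2 are both bonded to C8, so they are the two ends of a chain of three atoms, and the silyl group passes from one end to the other. Beyond the two bonds exchanged at silicon, two bonds in the chain change order: C1-C8 rises to a double bond, and C8-O2 drops to a single bond. The three methyl groups on Si6 and the fluorinated ring on C8 are carried through unchanged. New in the product are the Si6-O2 bond, which places O2 between Si6 and C8, and the C1-C8 double bond, which leaves C1 a terminal methylene bearing two hydrogens and bonded to C8 alone.

Geometries from B3LYP-D3(BJ)/def2-SVP; on them electronic energies in the gas phase, barriers from the reactant at its lowest located minimum. From B3LYP-D3(BJ)/def2-SVP to B3LYP-D3(BJ)/def2-TZVP this step's barrier goes from 34.9 kcal/mol to 32.6 kcal/mol: by -2.3 kcal/mol. The 83 steps of its class computed alike show -1.6 kcal/mol in the median for that change, eight of ten between -2.1 kcal/mol and -1.2 kcal/mol: this step lies under the lower end of that span. The barrier at B3LYP-D3(BJ)/def2-SVP with the class's median added came within 0.5 kcal/mol of the barrier at B3LYP-D3(BJ)/def2-TZVP in eight of ten or more of these steps: allow for as much on a next step of the class. On this step itself 34.9 kcal/mol with the median added gives 33.3 kcal/mol, 0.7 kcal/mol from the 32.6 kcal/mol at B3LYP-D3(BJ)/def2-TZVP: outside that allowance; with nothing added the two barriers lie 2.3 kcal/mol apart; this step is one of the 83 steps counted.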